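Two aldehydes meet the same amine borane, `[BH3-][NH2+]C1CC1`, in which nitrogen carries a three-membered carbon ring and two hydrogens and boron carries three hydrogens. One aldehyde is `O=CC(F)F`, where the carbonyl carbon bears a difluoromethyl group; the other is `COC(C=O)OC`, where the same carbon bears a dimethoxymethyl group. For the difluoromethyl member the reaction is drawn as `C1CC1[NH2+:5][BH3-:8].FC(F)[CH:1]=[O:7]>>C1CC1[NH:5][BH2:8].FC(F)[CH2:1][OH:7]`. Hydrogen H8 passes from boron B8 to the carbonyl carbon C1, and hydrogen H5 passes from nitrogen N5 to the carbonyl oxygen O7. Two bonds form, H8-C1 and H5-O7, and two break, B8-H8 and H5-N5, in the same step. The varied group stands directly on C1, an atom that gains a bond, and its own atoms gain or lose none.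

The forecaster reasoned that the acceptance of hydride at C1 would matter most for the barrier. It reasoned that both groups would draw electrons away from C1 and that two fluorines would pull far harder than two methoxy oxygens. The forecaster expected the difluoromethyl group to make C1 the more positive carbon and to favour the change to a tetrahedral carbon. The forecaster expected the difluoromethyl member to have the lower barrier. It judged that the gap should be clear but limited, since the electronegative atoms would act from one carbon away.

Unless the sentence names something else, read every energy as electronic energy at ωB97M-V/def2-TZVP on geometries from B3LYP-D3(BJ)/def2-SVP in the gas phase and every barrier as measured from the separated molecules. The blind forecast that the difluoromethyl member would have the lower barrier holds: the barrier in electronic energy above the separated molecules at ωB97M-V/def2-TZVP//B3LYP-D3(BJ)/def2-SVP in the gas phase for the difluoromethyl member, -1.7 kcal/mol, is lower than that for the dimethoxymethyl member, 0.2 kcal/mol. In the calculation, the barrier in electronic energy above the separated molecules at ωB97M-V/def2-TZVP//B3LYP-D3(BJ)/def2-SVP in the gas phase of the difluoromethyl member lies 1.9 kcal/mol below that of the dimethoxymethyl member. Concerning the size of that gap, the blind forecast of 2.5 kcal/mol for the gap by which the difluoromethyl member would lie below the other, both barriers taken in electronic energy above the separated molecules at ωB97M-V/def2-TZVP//B3LYP-D3(BJ)/def2-SVP in the gas phase, came out 0.6 kcal/mol too large, which counts as a hit.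

With the barriers in hand, the two transition states come next. By bond order is meant the Wiberg bond order in the IAO basis, at B3LYP-D3(BJ)/def2-SVP. The group stands on C1, and the bond that ends on that carbon is H8-C1. Between the two optimised structures, H8-C1 at the transition state of the difluoromethyl member, 1.51 Å, is longer than that bond at the transition state of the dimethoxymethyl member, 1.41 Å. Read by bond order, the share of its change in bond order that H8-C1 has made at the transition state of the dimethoxymethyl member, 43%, is larger than that at the transition state of the difluoromethyl member, 31%. The hydrogen arriving at C1 comes from boron, and the bond it leaves is B8-H8. Here B8-H8 at the transition state of the difluoromethyl member, 1.32 Å, is shorter than that bond at the transition state of the dimethoxymethyl member, 1.36 Å. In terms of bond order, the share of its change in bond order that B8-H8 has made at the transition state of the difluoromethyl member, 34%, is smaller than that at the transition state of the dimethoxymethyl member, 46%. The other hydrogen, H5, starts on N5, and its bond to that atom is H5-N5. At this bond, H5-N5 at the transition state of the difluoromethyl member, 1.07 Å, is shorter than that bond at the transition state of the dimethoxymethyl member, 1.11 Å, and the share of its change in bond order that H5-N5 has made at the transition state of the dimethoxymethyl member, 23%, is larger than that at the transition state of the difluoromethyl member, 15%. H5 ends on O7, the carbonyl oxygen of each aldehyde, through the new bond H5-O7. For this bond, H5-O7 at the transition state of the dimethoxymethyl member, 1.43 Å, is shorter than that bond at the transition state of the difluoromethyl member, 1.57 Å, and the share of its change in bond order that H5-O7 has made at the transition state of the dimethoxymethyl member, 23%, is larger than that at the transition state of the difluoromethyl member, 15%.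

Each member also has its own ordering of the four bonds. Comparing the bonds of H8 with each other, at the transition state of the difluoromethyl member, B8-H8 and H8-C1 are about equally far along, and B8-H8 and H8-C1 are about equally far along at the transition state of the dimethoxymethyl member. Comparing the bonds of H5 with each other, at the transition state of the difluoromethyl member, H5-O7 and H5-N5 are about equally far along, and H5-O7 and H5-N5 are about equally far along at the transition state of the dimethoxymethyl member. Across the two hydrogens, B8-H8 is further along than H5-O7 at the transition state of the difluoromethyl member, and at the transition state of the dimethoxymethyl member, H5-O7 is less advanced than B8-H8. Placed on the path between reactants and products, the transition state is early in both members.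

The step ends in `BNC1CC1` and the alcohols `OCC(F)F` and `COC(CO)OC`. At that end of the step, the reaction energy in electronic energy between the separate, relaxed molecules of the two sides at ωB97M-V/def2-TZVP//B3LYP-D3(BJ)/def2-SVP in the gas phase for the dimethoxymethyl member, -28.0 kcal/mol, is higher than that for the difluoromethyl member, -30.8 kcal/mol. Read at the geometry's own level, the barrier in electronic energy above the separated molecules at B3LYP-D3(BJ)/def2-SVP in the gas phase for the difluoromethyl member, -9.7 kcal/mol, is lower than that for the dimethoxymethyl member, -7.9 kcal/mol.

Does the H5-O7 distance at the transition state go along with the barrier in this pair?

In this pair the lower barrier in electronic energy above the separated molecules at ωB97M-V/def2-TZVP//B3LYP-D3(BJ)/def2-SVP in the gas phase goes with the longer H5-O7 distance at the transition state.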